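The bonds to be made in `CC(=O)[N-:8]/[N+:9](C)=[N:2]/C.CC(=O)O[CH:4]=[CH2:6]>>CC(=O)O[C@H:4]1[N:2](C)[N:9](C)[N:8](C(C)=O)[CH2:6]1` are N2-C4 and N8-C6, two new single bonds between nitrogen and carbon. What has to go is one order each from two double bonds: N2-N9 drops to a single bond, and C4-C6 drops to a single bond. The step drawn here, read from left to right, is a 1,3-dipolar cycloaddition of an azimine to an alkene.

Take the azimine, `C/[N:2]=[N+:9](\C)[N-:8]C(C)=O`. It is a chain of three nitrogens, N8, N9 and N2. N8 is the end that carries the formal negative charge, and it bears an acetyl group, so the nitrogen that has to bond to carbon sits right beside a carbonyl. N9, the middle nitrogen, carries the formal positive charge and a methyl group. N2, the other end, bears a methyl group and is tied to N9 by the double bond. As drawn, then, the two ends of the chain are different: one is a charged nitrogen with an acetyl group on it, the other a neutral nitrogen with a methyl group on it.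

The alkene, `[CH2:6]=[CH:4]OC(C)=O`, is vinyl acetate. C4 is its substituted end, holding one hydrogen and the oxygen of the acetate group. C6 is a plain methylene end with two hydrogens and no other group. The pairing in this step puts the methyl-bearing end of the azimine, N2, on the oxygen-bearing carbon C4, and the acetyl-bearing end, N8, on the methylene end C6.

That gives `CC(=O)O[C@@H:4]1[CH2:6][N:8](C(C)=O)[N:9](C)[N:2]1C`. The atoms C4, N2, N9, N8 and C6 close into a five-membered ring, with three nitrogens in a row and two carbons. The formal charges of the azimine are gone, and each ring nitrogen is neutral as drawn and keeps its group: methyl on N2, methyl on N9, acetyl on N8. The acetate oxygen stays on C4, now a ring carbon drawn with one configuration and bonded to N2 and C6. C6 is now a ring methylene between C4 and N8. Every atom stays joined to the neighbours it started with, and the acetyl and acetate groups keep their own bonds as drawn on both sides. The transition state on this path has the exo shape.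

At B3LYP-D3(BJ)/def2-SVP in the gas phase: electronic energies, counted from the complex of the two partners; a bond's progress is the share made of its change in Wiberg bond order between the path's two ends. The barrier comes to 17.5 kcal/mol, the reaction energy to -25.9 kcal/mol. At the saddle point N2-C4 measures 2.05 Å (bond order 0.43) and N8-C6 measures 2.11 Å (bond order 0.39). There the two forming bonds have come 40% of their way on the mean; in its class, 45 steps computed alike, the median is 39% and eight of ten lie between 35% and 41%: this step lies at the upper edge of that span, within a point of its end. Cut in two at their median reaction energy, -26.9 kcal/mol, these steps part so: the more downhill half has its saddle points at a median of 38%, the other half at 40%: in this class the bonds have come less far at the saddle points of the more downhill steps; this step is of the less downhill half. Over 87 classes computed alike the classes' saddle points lie at a median of 27% in the most downhill third of the classes, by their median reaction energies (-107.9 kcal/mol to -31.5 kcal/mol), of 39% in the middle third and of 51% in the third at the uphill end (-9.5 kcal/mol to +39.7 kcal/mol); this step's class, at -26.9 kcal/mol, stands in the middle third; for related steps textbooks know this direction, the more downhill the earlier the saddle point, as the Hammond postulate. Eight of ten or more of the steps of this step's class keep within 4 points of its median; allow for as much on a next step of the class; less far the more downhill that next step is.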